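Question: how high is the barrier of the step `C=C[N:2]=[N+:4]=[N-:8].Clc1ccc([C:7]#[CH:6])cc1>>C=C[n:2]1[n:4][n:8][cH:6][c:7]1-c1ccc(Cl)cc1`, and how does that number depend on the kind of energy and the level of theory?

On the azide side, a vinyl group sits on N2, at one end of the chain N2, N4, N8. On the alkyne side, C7 carries the para-chlorophenyl ring and C6 carries a hydrogen. N2-C7 and N8-C6 are the two new bonds. The product holds a five-membered triazole ring, with the vinyl group and the aryl ring on neighbouring ring atoms.

As drawn, from left to right, this step is a 1,3-dipolar cycloaddition of an azide to an alkyne.

The forecaster reasoned that the aryl group and the chlorine should help a little. The vinyl group was thought to make the azide slightly more reactive. The forecaster expected contact between the vinyl group and the aryl ring at the transition state. It reasoned that joining N8 to C6 would be the less favourable orbital match of the two regiochemistries. The forecaster expected a barrier above that of unactivated azide-alkyne additions. It reasoned that two pi bonds would be traded for two sigma bonds. The forecaster expected a strongly negative reaction energy. It thought the neighbouring vinyl and aryl groups would cost only a little of that.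

For the energies that answer the question, unless the sentence names something else, read every energy as electronic energy at ωB97M-V/def2-TZVP on geometries from B3LYP-D3(BJ)/def2-SVP in the gas phase and every barrier as measured from the separated molecules. The calculation arrives at a 20.0 kcal/mol barrier at ωB97M-V/def2-TZVP//B3LYP-D3(BJ)/def2-SVP in the gas phase, in electronic energy, above the separated molecules. The blind forecast of 27.0 kcal/mol for the barrier in electronic energy above the separated molecules at ωB97M-V/def2-TZVP//B3LYP-D3(BJ)/def2-SVP in the gas phase proved 7.0 kcal/mol too high.

Zero-point energy is the first term to enter, and the saddle point then shows a 20.5 kcal/mol barrier at ωB97M-V/def2-TZVP//B3LYP-D3(BJ)/def2-SVP in the gas phase, in electronic energy with zero-point energy, above the separated molecules.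

The enthalpy of activation is the enthalpy of the saddle point minus that of the separated molecules. Next comes a 20.2 kcal/mol barrier at ωB97M-V/def2-TZVP//B3LYP-D3(BJ)/def2-SVP in the gas phase, in enthalpy, above the separated molecules.

The step to free energy yields a 31.7 kcal/mol barrier at ωB97M-V/def2-TZVP//B3LYP-D3(BJ)/def2-SVP in the gas phase, in free energy (harmonic, 1 atm), above the separated molecules. The standard state is the next choice, and it gives a 29.8 kcal/mol barrier at ωB97M-V/def2-TZVP//B3LYP-D3(BJ)/def2-SVP in the gas phase, in free energy (harmonic, 1 M), above the separated molecules. The treatment of low modes then leads to a 31.2 kcal/mol barrier at ωB97M-V/def2-TZVP//B3LYP-D3(BJ)/def2-SVP in the gas phase, in free energy (low modes after Grimme, 1 M), above the separated molecules.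

Now the same geometries at other levels: the barrier in electronic energy above the separated molecules in the gas phase, always with the saddle point and the minima on both sides as optimised at B3LYP-D3(BJ)/def2-SVP, comes to 13.5 kcal/mol at B3LYP-D3(BJ)/def2-SVP, 20.1 kcal/mol at M06-2X/6-311+G(d,p), 22.7 kcal/mol at M06-2X/def2-TZVP, 13.5 kcal/mol at PBE0-D3(BJ)/def2-SVP and 20.0 kcal/mol at ωB97M-V/def2-TZVP.

The step closes with a reaction energy of -66.1 kcal/mol at ωB97M-V/def2-TZVP//B3LYP-D3(BJ)/def2-SVP in the gas phase, in electronic energy, between the minima at the two ends of the path. The two sides also show a reaction energy of -70.7 kcal/mol at ωB97M-V/def2-TZVP//B3LYP-D3(BJ)/def2-SVP in the gas phase, in electronic energy, between the separate, relaxed molecules of the two sides. The blind forecast of -57.0 kcal/mol for the reaction energy in electronic energy between the separate, relaxed molecules of the two sides at ωB97M-V/def2-TZVP//B3LYP-D3(BJ)/def2-SVP in the gas phase proved 13.7 kcal/mol too high.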